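How high is the barrier to turning this amide? We put the molecule on the board: `c12CCCCc1s[c:8]([NH:2][C:6](=[O:4])[CH2:3][C@H:5]1C(N/C(=N/[H])S1)=O)[c:7]2C#N`. We read the labels one by one. C6 carries O4 and the methylene C3, which leads to C5 of a ring holding sulfur, an imine and an amide carbonyl. N2 carries H2 and C8 of a thiophene ring, and that ring is fused to a carbocycle and bears a nitrile on the neighbouring C7. The moving part is C6-N2. No bond forms or breaks: this is a rotation around the carbon-nitrogen bond in an N-aryl amide. We want all our numbers for this motion from a single source. A neural network potential named OrbMol v2 gave geometries and energies. Before we read them, we set down what a blind forecast made of this structure.

Given the drawing, the kind of step and a note on the starting form, and no number, the forecaster read C6-N2 as a partial double bond, because N2 shared its lone pair with the carbonyl at C6 and turning the axis broke that sharing. N2 also donated into the thiophene ring, made electron-poor by the neighbouring nitrile, and the forecaster reasoned that this competition weakened the amide resonance and placed the barrier below that of an alkyl amide and near that of a simple anilide. The start looked like the usual arrangement with C8 syn to O4, probably flat and held by a contact between O4 and the ring sulfur, and the forecaster added a little to the barrier for losing that contact on the way up. At the end H2 lay syn to O4 and the thienyl ring faced C3 and the thiazolidinone side chain, and the forecaster judged that this crowding forced the ring out of the amide plane, at the cost of conjugation and the sulfur contact. A new contact between H2 or the ring and the polar heterocycle seemed likely to recover part of that cost, though not all, which left the end above the start. At the saddle the forecaster pictured the nitrogen lone pair perpendicular to the carbonyl system, with N2 slightly pyramidalised, C6-N2 stretched, and donation into the ring partly compensating.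

We turn to the calculation and start with the energies. Gas-phase electronic energy is meant, measured from the starting minimum. The path climbs to a saddle point 19.0 kcal/mol above the start. The path was followed from a single initial conformer. The guess for the barrier, 16.0 kcal/mol, ended up 3.0 kcal/mol too low. We also read off 15.0 kcal/mol for the reverse step. The second minimum sits 4.0 kcal/mol above the first. The forecast of 4.0 kcal/mol for end minus start met the computed value.

Now we walk along the path atom by atom. The side of O4 is held by C8 in the first minimum and by H2 in the second minimum. The torsion O4-C6-N2-H2 moves from about -175° through 67° in the transition structure to about -5°. The dihedral angle O4-C6-N2-C8 reads -64° in the transition state, against about -5° in the first minimum and about -175° in the second minimum. At the saddle point C8 and H2 straddle the carbonyl plane and lean toward O4. C6-N2 measures 1.45 Å in the transition structure, against 1.36 Å in the first minimum and 1.37 Å in the second minimum. For the axis at the transition state the guess came to 1.44 Å, 0.01 Å too short. The total of the bond angles around N2 reads about 340° in the transition state, against 359° in the first minimum and 360° in the second minimum. Just one of the two paths over the top was calculated.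

Two arms hang on the axis, with C3 on the carbonyl side and C8 on the nitrogen side. We take the thiophene arm first and the methylene arm after it. The group joined through C8-N2 turns as well. At the saddle point the departure from flat about C8-N2 comes to about 30°; it is about 0° in the first minimum and about 85° in the second minimum. C6-C3 turns as well on the way. In the first minimum the dihedral angle N2-C6-C3-C5 is about -130°, at the transition state -167°, in the second minimum about -130°. C6-C3 moves from 1.52 Å through 1.51 Å at the saddle point to 1.52 Å. One last note goes on the board, about the numbers themselves. OrbMol v2 imitates ωB97M-V/def2-TZVPD.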